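`[Pd+:1]([c:5]1c(nccn1)NCc1cccc(c1)NC(=O)Nc1ccc(cc1)C(C)(C)C)(<-[OH:2][B-:3](O)([c:6]1ccc(F)cc1)O)<-[P:4](C(C)C)(C(C)C)C(C)C>>[Pd:1](<-[P:4](C(C)C)(C(C)C)C(C)C)(<-[OH:2][B:3](O)O)([c:6]1ccc(cc1)F)[c:5]1nccnc1NCc1cccc(c1)NC(Nc1ccc(C(C)(C)C)cc1)=O`

We begin at the tert-butyl group, which sits on a benzene ring, and walk toward the metal. Para to the tert-butyl group, that ring carries a urea nitrogen. The urea carbonyl leads to a second nitrogen on another benzene ring, and meta to this nitrogen a methylene group appears. The methylene group links through an amine nitrogen to a pyrazine ring, and the ring carbon beside the amine-bearing carbon is C5, which holds Pd1. Pd1 carries triisopropylphosphine through P4. The remaining neighbour on the metal is O2, a hydroxy oxygen joined to Pd1 by the arrow. O2 sits on B3, and B3 also holds two hydroxy groups and C6 of a para-fluorophenyl ring. The step is the transmetalation of an aryl boronate to palladium. The fluorophenyl ring is the group that travels. Pd1-C6 forms and C6-B3 breaks. A neural network potential named OrbMol v2 provided both geometries and energies.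

The drawing leaves us several questions. Where does C6 sit as the step begins? What faces what around the metal? How far has the fluorophenyl ring travelled at the transition state? What shape does boron take along the way? What happens to the links from the metal to C5 and O2? And what does the climb cost?

C6 already touches Pd1 at the start, though the drawing shows no bond between the two. Around Pd1, C6 faces P4 and O2 faces C5 in the transition state. Pd1-C6 reads 2.19 Å at the transition state, against 2.42 Å before the step and 2.05 Å after the step. C6-B3 moves from 1.65 Å before the step to 2.01 Å in the transition state. The angle C6-Pd1-O2 is 68° before the step, 79° at the saddle and 89° after the step. The sum of the three oxygen-boron-oxygen angles at B3 goes from 330° before the step to 342° in the transition state and to 360° after the step. At the transition state Pd1-C5 stands at 1.99 Å; it is 2.00 Å before the step and 1.98 Å after the step. Pd1-O2 is 2.13 Å before the step and 2.14 Å in the transition state. The potential stands in for ωB97M-V in def2-TZVPD.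

With the shapes in hand, we turn to the energies on our board. Energies are gas-phase electronic energy, measured from the first minimum. The climb to the saddle point costs a barrier of 10.2 kcal/mol. A single starting conformer lies behind the barrier. The end lies 5.1 kcal/mol below the start, which leaves 15.3 kcal/mol for the reverse step. Only this step of the coupling was computed, starting from the bound boronate.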